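Two bonds change hands in `[H]/N=[C:6](\[N:1]=[CH:8]\N)[C:9](C)(C)N>>C[C:9](C)(N)[C@@H:8](N)[N:1]=[C:6]=N`. As drawn, the starting molecule is an open chain: an amidine carbon carrying an imine nitrogen-hydrogen group, a chain nitrogen that leads on to an amino-substituted imine carbon, and a quaternary carbon with two methyl groups and an amino group. C9-C8 forms and C9-C6 breaks, and the product ends in a cumulated nitrogen-carbon-nitrogen unit.

Reactant end of the path, transition state, product end: in that order, the labelled atoms' IAO charges, at B3LYP-D3(BJ)/def2-SVP, in e: C9 0.14, -0.03, 0.13; C6 0.27, 0.32, 0.32; N1 -0.38, -0.40, -0.28; C8 0.15, 0.20, 0.11. C9 is the quaternary carbon, the one that carries the two methyl groups and the amino group and that migrates along the chain from one carbon neighbour of the central nitrogen to the other. C9 is more negative at the transition state than at either end of the path: by 0.17 e than at the reactant end, by 0.16 e than at the product end.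

Again reactant end, transition state, product end of the path: the Wiberg orders (IAO basis, at B3LYP-D3(BJ)/def2-SVP) of the bonds that change: C9-C8 0.01, 0.24, 0.92; C9-C6 0.93, 0.29, 0.01; C6-N1 1.09, 1.52, 1.99; C8-N1 1.70, 1.18, 0.97. C9-C6 is the link from the quaternary carbon to the amidine carbon, and C9-C8 is its new link to the carbon that bears a hydrogen and an amino group. The reacting atoms C9, C6, N1 and C8 make up a ring of four atoms at the transition state. In the calculation, of the bonds that form or break, C9-C6, which breaks, has come furthest at the transition state, 69% of its change in bond order, and C9-C8, which forms, least, 25%. The synchronicity at the transition state is 0.54: it is counted only over the bonds that form or break (C9-C8 and C9-C6), not over those that only change their order, and 1 would mean that all of them have gone through the same share of their change in bond order. Added up over the changing bonds that end at one atom, the Wiberg orders at the reactant end of the path, at the transition state and at the product end come to: C9 (C9-C8 and C9-C6): 0.94, 0.53, 0.93, lowest at the transition state. Of every 100 labelled atoms, in the steps computed for this set as this one was, that have two or more changing bonds and are more negative at the transition state than at either end of the path, the sum of these bonds' orders is lowest at the transition state, by 0.10 or more against both ends, in 95, neither lowest nor highest by that much in 5, and highest in 0; C9 is one of the 95 with the lowest sum at the transition state. For this migration of the amino-bearing carbon C9 the calculation gives a barrier in electronic energy above the minimum at the reactant end of the path at ωB97M-V/def2-TZVP//B3LYP-D3(BJ)/def2-SVP in the gas phase that comes to 89.0 kcal/mol.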